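Start with what you can read straight off the drawing, `C[C@]1(CO)C[C@@:6]2(C)[N:3]=[N:2][C@@H:5]1[N:9]=[N:8]2>>C[C@]1(CO)C[C:6](C)=[N:3][N:2]=[CH:5]1.[N:9]#[N:8]`. Which groups sit at the atoms that react? C6 carries a methyl group, and its other carbon neighbour is a ring methylene. C5 carries a single hydrogen, and its carbon neighbour is a quaternary ring carbon that holds a methyl group and a hydroxymethyl group. That quaternary carbon is also joined to the methylene, so these two carbons make up one bridge between C5 and C6.

The step drawn here, read from left to right, is a retro-Diels-Alder loss of dinitrogen from the bicyclic adduct of an azine and an alkene.

Now take the reactant apart, `C[C@]1(CO)C[C@:6]2(C)[N:8]=[N:9][C@H:5]1[N:2]=[N:3]2`. What holds C5 and C6 to each other? You can count three bridges: the two-carbon bridge you have just met, the pair N2 and N3, and the pair N8 and N9. Each nitrogen pair is drawn with a double bond between its atoms.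

Which bonds go? Two bonds break, C6-N8 and N9-C5, and both belong to the same nitrogen bridge. That bridge leaves in one piece as dinitrogen, `[N:9]#[N:8]`, and N8-N9, drawn double in the reactant, is a triple bond in that small molecule.

And what happens to the nitrogen bridge that stays behind? C6-N3 rises to a double bond, C5-N2 rises to a double bond, and N2-N3 drops to a single bond. Now read the labels along the product, `C[C@]1(CO)C[C:6](C)=[N:3][N:2]=[CH:5]1`. The methyl group stays on C6, the hydrogen stays on C5, and N2 and N3 lie between those two carbons. Go the other way round from C5 and you pass the quaternary carbon, which still holds its methyl and hydroxymethyl groups, and then the methylene, which brings you back to C6.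

What kind of molecule is left, then? Count the atoms of the ring in `CC1=NN=C[C@@](C)(CO)C1`: four carbons and two adjacent nitrogens, a six-membered ring. The bicyclic frame of the reactant has become this single ring, with dinitrogen as the second product.

Energies are electronic, at B3LYP-D3(BJ)/def2-SVP in the gas phase, counted from the minimum at the reactant end of the path; how far a bond has come means the share made of its change in Wiberg bond order between the path's two ends. The barrier comes to 9.3 kcal/mol, the reaction energy to -36.0 kcal/mol. At the saddle point C6-N8 measures 1.84 Å (bond order 0.54) and N9-C5 measures 1.79 Å (bond order 0.59). 42%: so far, on the mean, the two breaking bonds have come at the saddle point; over 376 steps of the class, computed alike, the median is 39%, and the middle eight tenths run from 36% to 42%: this step lies at the upper edge of that span, within a point of its end. These steps split at their median reaction energy, -35.3 kcal/mol: the more downhill half has its saddle points at a median of 38%, the other half at 39%: within a point of each other: in this class the two halves do not part; this step is of the more downhill half. Taken class by class, 167 classes computed alike: the classes' saddle points lie at a median of 26% in the third with the most downhill median reaction energies (-107.9 kcal/mol to -35.0 kcal/mol), 39% in the middle third, 51% in the third at the uphill end (-7.8 kcal/mol to +38.4 kcal/mol); this step's class, at -35.3 kcal/mol, belongs to the first third; for related steps textbooks know this direction, the more downhill the earlier the saddle point, as the Hammond postulate. On a next step of this step's class allow for 3 points to either side of the class's median: eight of ten or more of its steps lie within that.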